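A: Begin with what is drawn. There are two molecules. One is carbon monoxide, `[C-:1]#[O+:4]`, written with a triple bond between C1 and O4, a formal negative charge on the carbon and a formal positive charge on the oxygen. The other is `[H]/N=[C:5](\[O:2]N)[CH:8](C)C`. Its centre is C5, which is double-bonded to a nitrogen that carries one hydrogen, single-bonded to O2 and single-bonded to C8. O2 carries an amino group. C8 is the methine carbon of an isopropyl group, with two methyl groups on it.
B: And what are the labels worth, before we use them further?
A: That comes next, and the whole list of changes behind it.
An atom keeps its label through the whole chain. Among like atoms of a molecule, which one carries a label on is our convention, no finding. From the first structure to the last, by the labels: C1-C5, C1-O2, C8-C1 and C5-O4 are there at the end and were not at the start; C5-O2 and C8-C5 were there at the start and are not at the end.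
B: That leaves things to ask. Which of those changes belongs to which step? What molecule stands between the two steps? How high is each barrier?
A: Take the first step by itself. In step 1 C1-C5 and C1-O2 form and C5-O2 breaks. The product is one molecule, `[H]/N=[C:5](\[C:1](=[O:4])[O:2]N)[CH:8](C)C`. Read off the drawing: C1 now sits between C5 and O2, bonded to each, and C5 and O2 have no bond to one another. O4 is drawn double-bonded to C1, where carbon monoxide had a triple bond, and the formal charges are gone. C5 keeps its double bond to nitrogen and its bond to C8, and O2 keeps its amino group.
B: Carbon monoxide is set in between C5 and O2 by its carbon alone. At the saddle point C1, C5 and O2 form a ring of three atoms, and the bond from C1 to O4 lies outside it. What are the distances there?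
A: The optimised saddle point has 1.59 Å for C1-C5 and 2.06 Å for C1-O2 and 1.87 Å for C5-O2 at the saddle point of step 1.
B: And how much bond is in each of those distances?
A: A word on the measure: the charges are IAO charges and the bond orders are of Wiberg's kind, in the IAO basis, at B3LYP-D3(BJ)/def2-SVP on the data set's geometries. By that measure the calculation finds a bond order of 0.80 for C1-C5 at the saddle point of step 1, a bond order of 0.32 for C1-O2 and a bond order of 0.36 for C5-O2. The carbon-oxygen bond of the former carbon monoxide comes with a bond order of 2.18 for C1-O4.
B: How high is this saddle point?
A: The conventions come before the number.
What is given here are electronic energies, without zero-point or thermal corrections, at B3LYP-D3/TZVP in the gas phase, and a barrier counts from the side before its step, each molecule optimised on its own. Energies: the RGD1 data set's own, at B3LYP-D3/TZVP; bond orders and charges: ours, at B3LYP-D3(BJ)/def2-SVP on its geometries; the set tied each saddle point to its reaction by a trained classifier and reports no path followed from any of them at a DFT level. The data set lists step 2 in the opposite direction: there the side told here as the reactant is listed as the product, and the barrier told here is counted from the data set's own energies of the saddle point and of that side.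
A: With that said, the computed result is a barrier of 53.5 kcal/mol for step 1. Beside it stands a reaction energy of -10.6 kcal/mol for step 1.
B: On to the second step. What changes in the molecule just drawn?
A: In step 2 C8-C1 and C5-O4 form and C8-C5 breaks. The product is `[H]/N=[C:5]1\[O:4][C:1]1([O:2]N)[CH:8](C)C`. It holds a ring of three atoms. The ring members are C5, C1 and O4. C8, with its two methyl groups, stands on C1 in the product and has no bond to C5. C1 has four single bonds there: to C5, to O4, to O2 and to C8. The double bond from C1 to O4 of the reactant is drawn as a single bond in the product. C5 keeps its double bond to nitrogen, and that nitrogen stands outside the ring.
B: Set side by side, the isopropyl group stands on C5 in the reactant and on C1 in the product, and O4 is bonded to C1 alone in the reactant and to both ring carbons in the product. How do the reacting atoms lie at the saddle point?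
A: The reacting atoms form a ring of four atoms at the saddle point. The optimised geometry shows 2.33 Å for C8-C5 and 1.96 Å for C8-C1 and 2.35 Å for C5-O4 at the saddle point of step 2.
B: And the bond orders?
A: The saddle point carries a bond order of 0.26 for C8-C5, a bond order of 0.44 for C8-C1 and a bond order of 0.17 for C5-O4. The bond from C1 to O4 has a bond order of 1.51 for C1-O4.
B: And the energy?
A: In the calculation this step has a barrier of 78.0 kcal/mol for step 2. Its energy balance is a reaction energy of 36.5 kcal/mol for step 2. The other direction has a reverse barrier of 41.5 kcal/mol for step 2.
B: Both steps are told. Now the two laid end to end.
A: A caution stands before that.
The data set computed each step by itself, as a separate entry. Laying them end to end is our doing: one entry's product is the next entry's reactant, and its energies in the two entries agree within 0.05 kcal/mol. Nothing in the numbers says that a molecule would take this road.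
A: Laid end to end, the entries give the product of step 1 lying 10.6 kcal/mol below the starting molecules.
B: From that molecule there are two directions.
A: On those two: the way on from the product of step 1, 78.0 kcal/mol to get over step 2's saddle point, is higher than the way back, 64.1 kcal/mol to get over step 1's.
B: Which step stands out?
A: The largest barrier, 78.0 kcal/mol, is step 2's, and no rise to a later saddle point is larger: judged by electronic energy, step 2 is the slowest step of this chain.
B: Then the last structure.
A: For it, the end of this chain lies 25.9 kcal/mol above the starting molecules.
B: And the second saddle point.
A: Its height is built like this: the saddle point of step 2 lies 67.4 kcal/mol above the starting molecules: the product of step 1 lies 10.6 kcal/mol below the starting molecules, and step 2's barrier of 78.0 kcal/mol comes on top of that.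
B: The top of the profile remains.
A: No point of this chain lies higher than the saddle point of step 2, 67.4 kcal/mol above the starting molecules.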